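Groups first. `COC(=O)[C:8]#[N+:5][S-:1]` carries a methyl ester group on C8, and C8 is triple-bonded to N5, which has a formal plus charge and carries S1, with a formal minus charge. The partner `[CH:2]#[CH:3]` carries no group at all: C2 and C3 are joined by a triple bond and each bears one hydrogen. The whole step as drawn: `COC(=O)[C:8]#[N+:5][S-:1].[CH:2]#[CH:3]>>COC(=O)[c:8]1[n:5][s:1][cH:3][cH:2]1`. The step drawn here, read from left to right, is a 1,3-dipolar cycloaddition of a nitrile sulfide to an alkyne.

Note to self: look at the chain C8, N5, S1 end to end. C8 has the ester carbonyl carbon as its one substituent. N5 in the middle has two neighbours and no substituent. S1 is terminal, with N5 as its one neighbour. The ester oxygens are not reacting atoms and are drawn the same on both sides. The alkyne is symmetric as drawn, so swapping C2 and C3 gives the same product; the labels are just bookkeeping there.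

Two bonds form: C8-C2 and S1-C3. So the two ends of the chain get tied to the two ends of the alkyne. The triple bonds C8-N5 and C2-C3 are both gone on the right, where each is drawn as a ring bond. New in the product is a five-membered ring of C8, N5, S1, C3 and C2, uncharged as drawn, with the ester group on C8 and one hydrogen each on C2 and C3.

Electronic energies in the gas phase, barriers from the separated molecules; both levels on geometries from B3LYP-D3(BJ)/def2-SVP. At M06-2X/def2-TZVP this step's barrier is 8.2 kcal/mol, at ωB97M-V/def2-TZVP 7.2 kcal/mol: a move by -1.0 kcal/mol. The 298 steps of its class computed alike show -1.8 kcal/mol in the median for that change, eight of ten between -2.5 kcal/mol and -1.2 kcal/mol: this step lies over the upper end of that span. Add the class's median to a barrier at M06-2X/def2-TZVP: in eight of ten or more of these steps the sum lay within 0.7 kcal/mol of the barrier at ωB97M-V/def2-TZVP; on a next step of the class allow for as much. Held against this step: the sum, 6.4 kcal/mol, lies 0.8 kcal/mol from the barrier at ωB97M-V/def2-TZVP, 7.2 kcal/mol: outside the allowance.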